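`NC(=O)[CH:10]=[CH2:1].Fc1cc(F)cc([C:3](=[O:2])[O:6][OH:4])c1`

I start with the drawing. C10 carries the amide carbonyl and is double-bonded to C1, a methylene end. O4 is the terminal oxygen of the peroxy group, joined to O6 and H4. O6 sits on C3, which also bears O2 and a benzene ring with two fluorines. The reaction as drawn is `NC(=O)[CH:10]=[CH2:1].Fc1cc(F)cc([C:3](=[O:2])[O:6][OH:4])c1>>NC(=O)[C@H:10]1[CH2:1][O:4]1.Fc1cc(F)cc([C:3]([OH:2])=[O:6])c1`.

As drawn, from left to right, this step is an epoxidation of an alkene by a peracid (the Prilezhaev reaction).

I read the changes off both sides. C1-O4 and C10-O4 form. H4-O2 forms. O4-H4 and O4-O6 break. C1-C10 drops to a single bond. O6-C3 gains double-bond character, and C3-O2 drops to a single bond. At the saddle point I follow, the amide carbonyl is s-trans to the reacting C1-C10 double bond.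

What height and what overall energy could one guess from this? The forecaster reasoned that the amide carbonyl would make the double bond a poor nucleophile toward the oxygen. It reasoned that this should push the barrier up. The forecaster argued that the two fluorines would weaken the O4-O6 bond and partly offset that deactivation. The forecaster reasoned that trading a weak oxygen-oxygen bond and a carbon-carbon pi bond for two strong carbon-oxygen bonds should make the step strongly downhill.

Now I need energies. One convention comes ahead of them: unless the sentence names something else, read every energy as electronic energy at ωB97M-V/def2-TZVP on geometries from B3LYP-D3(BJ)/def2-SVP in the gas phase and every barrier as measured from the separated molecules.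

I take as my anchor a barrier of 24.0 kcal/mol at ωB97M-V/def2-TZVP//B3LYP-D3(BJ)/def2-SVP in the gas phase, in electronic energy, above the separated molecules. The blind forecast of 27.0 kcal/mol for the barrier in electronic energy above the separated molecules at ωB97M-V/def2-TZVP//B3LYP-D3(BJ)/def2-SVP in the gas phase came out 3.0 kcal/mol too high.

I go through the kinds of energy one at a time. Next comes a barrier of 24.0 kcal/mol at ωB97M-V/def2-TZVP//B3LYP-D3(BJ)/def2-SVP in the gas phase, in electronic energy with zero-point energy, above the separated molecules. Then I write down a barrier of 23.7 kcal/mol at ωB97M-V/def2-TZVP//B3LYP-D3(BJ)/def2-SVP in the gas phase, in enthalpy, above the separated molecules.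

The free energy of activation is the gap in free energy between the saddle point and the separated reactants, at a chosen temperature and standard state.

My harmonic entry is a barrier of 35.3 kcal/mol at ωB97M-V/def2-TZVP//B3LYP-D3(BJ)/def2-SVP in the gas phase, in free energy (harmonic, 1 atm), above the separated molecules. Treating the low modes differently, I note a barrier of 37.1 kcal/mol at ωB97M-V/def2-TZVP//B3LYP-D3(BJ)/def2-SVP in the gas phase, in free energy (low modes after Grimme, 1 atm), above the separated molecules.

Now I hold the structures still and change the method. On the geometries optimised at B3LYP-D3(BJ)/def2-SVP, the saddle point's and those of the minima on both sides, the barrier in electronic energy above the separated molecules in the gas phase comes to 12.4 kcal/mol at B3LYP-D3(BJ)/def2-SVP, 25.7 kcal/mol at M06-2X/6-311+G(d,p), 25.2 kcal/mol at M06-2X/6-31G(d), 17.4 kcal/mol at PBE0-D3(BJ)/def2-TZVP and 24.0 kcal/mol at ωB97M-V/def2-TZVP. I compare one of them with the starting method. From B3LYP-D3(BJ)/def2-SVP to M06-2X/6-311+G(d,p)//B3LYP-D3(BJ)/def2-SVP the barrier, counted from the separated molecules, rises by 13.3 kcal/mol; both barriers are in electronic energy in the gas phase.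

Solvent comes last. The barrier, counted from the separated molecules, rises by 1.4 kcal/mol on the way from the gas phase into the SMD (solvation model based on density) continuum model of acetonitrile, at B3LYP-D3(BJ)/def2-SVP, in electronic energy.

That leaves where the step leads. The two ends of the path show a -57.6 kcal/mol reaction energy at ωB97M-V/def2-TZVP//B3LYP-D3(BJ)/def2-SVP in the gas phase, in electronic energy, between the minima at the two ends of the path. The step delivers a -51.4 kcal/mol reaction energy at ωB97M-V/def2-TZVP//B3LYP-D3(BJ)/def2-SVP in the gas phase, in electronic energy, between the separate, relaxed molecules of the two sides. The blind forecast of -52.0 kcal/mol for the reaction energy in electronic energy between the separate, relaxed molecules of the two sides at ωB97M-V/def2-TZVP//B3LYP-D3(BJ)/def2-SVP in the gas phase came out 0.6 kcal/mol too low, which counts as a hit.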